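The two partners are `[CH2:2]=[CH:1]C` and `C[C:3]([CH3:9])=[NH:5]`, and the product is `[CH2:9]=[C:3](C)[NH:5][CH2:2][CH2:1]C`. In the alkene, C1 bears a methyl group and one hydrogen, while C2 is the unsubstituted methylene end. In the imine, C3 carries the doubly bonded N5, which holds one hydrogen, and two methyl groups; one of these methyl groups is C9, and H9 is one of its hydrogens. With the atoms labelled, the step is `C[CH:1]=[CH2:2].C[C:3](=[NH:5])[CH3:9]>>C[C:3]([NH:5][CH2:2][CH2:1]C)=[CH2:9]`. Two new bonds appear in the product: H9-C1 forms and N5-C2 forms. One bond to hydrogen is given up: C9-H9 breaks. Around these three changes the multiple bonds are redrawn. C9-C3 rises to a double bond, C3-N5 drops to a single bond, and C1-C2 drops to a single bond. The atoms H9, C1, C2, N5, C3 and C9 make up a ring of six atoms at the transition state.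

From the structures alone, a forecaster expected all of these changes to pass through that single six-membered ring, so that the path would run in one stage with no intermediate. The forecaster reasoned that neither partner carries a group that would invite the attack, and it reasoned that the hydrogen on C9 would be loosened only slightly by the neighbouring double bond to nitrogen, so the climb should be demanding. The forecaster thought that the lone pair on N5 would be the most reactive site of the imine. It reasoned that positive character building at C1 would be steadied by the methyl group there, so N5-C2 should change before C9-H9. The forecaster judged that the bonds traded for one another would roughly balance in energy, so the transition state should lie in the middle of the path.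

Two conventions come next. On the energies, what follows is electronic energy at B3LYP-D3(BJ)/def2-SVP in the gas phase wherever nothing else is named, with each barrier counted from the complex of the two partners. On the electronic measures, the charges are IAO charges and the bond orders are of Wiberg's kind, in the IAO basis.

The path can now be followed from the reactant end, watching where H9 stands between its two carbons and how close N5 has come to C2. The calculation gives that at 26% of the stretch of the path in which the bonds change the electronic energy at B3LYP-D3(BJ)/def2-SVP in the gas phase is 27.5 kcal/mol above the complex of the two partners, with H9-C1 at 1.80 Å (bond order 0.10), N5-C2 at 2.16 Å (0.18), C9-H9 at 1.13 Å (0.83). The next thing to look for is the top of the climb. The calculation gives a barrier of 39.0 kcal/mol in electronic energy above the complex of the two partners at B3LYP-D3(BJ)/def2-SVP in the gas phase. Beside it stands a barrier of 45.3 kcal/mol in electronic energy above the complex of the two partners at ωB97M-V/def2-TZVP//B3LYP-D3(BJ)/def2-SVP in the gas phase. On the height of the climb: the blind forecast of 42.0 kcal/mol for the barrier in electronic energy above the complex of the two partners at B3LYP-D3(BJ)/def2-SVP in the gas phase came out 3.0 kcal/mol too high. On the place of the saddle point: the blind forecast that the transition state would be central holds: judged by how far the bond changes have come, the transition state is central.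

Beyond the top, the same three distances are worth reading again, with H9 now judged against C1. The calculation gives that at 74% of the stretch of the path in which the bonds change the electronic energy at B3LYP-D3(BJ)/def2-SVP in the gas phase is 24.3 kcal/mol above the complex of the two partners, with H9-C1 at 1.12 Å (bond order 0.82), N5-C2 at 1.83 Å (0.81), C9-H9 at 1.78 Å (0.10). On the shape of the path: the blind forecast that the path would run in one stage holds: along the path the bonds change in one stage. On the sequence of the bond changes: the forecast that N5-C2 would change before C9-H9 along the path has the numbers leaning against it: the bond orders show the two changes about level at the earlier point and put C9-H9 ahead at the later one, though not by enough on every measure for a firm call.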